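`CC(C)[C:2](=[O:1])[N-:9][N+:8]#[C:4]c1ccccc1`

How far apart are O1 and C4 when this open chain passes its saddle point, and how high is that saddle point?

Let us put the step on the board: `CC(C)[C:2](=[O:1])[N-:9][N+:8]#[C:4]c1ccccc1>>CC(C)[c:2]1[o:1][c:4](-c2ccccc2)[n:8][n:9]1`. The step drawn here, read from left to right, is a ring closure of an N-acyl nitrile imine to a 1,3,4-oxadiazole.

We start with the left side. C2 carries the isopropyl group, is double-bonded to O1 and is joined to N9, which bears the formal negative charge. N9 is joined to N8, which bears the formal positive charge. N8 is triply bonded to C4, and C4 carries the phenyl group. On the right, the same atoms stand in a five-membered ring: O1, C2, N9, N8 and C4. One bond has to form, C4-O1, and no bond breaks. The drawing changes elsewhere too. C2-O1 drops to a single bond. N9-C2 rises to a double bond. C4-N8 is drawn triple on the left and double in the ring.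

That leaves us with three questions. How far has the new bond come at the saddle point? Where do the three bonds of the chain stand at that moment? And what happens to the charge on the two atoms that meet?

The calculation locates a saddle point with a single imaginary frequency of 202i cm-1, and the optimised structure has a C4-O1 distance of 2.32 Å at the transition state. The finished ring has a C4-O1 distance of 1.36 Å at the product end of the path.

Charges are IAO charges and bond orders are Wiberg bond orders in the IAO basis, at B3LYP-D3(BJ)/def2-SVP. C4-O1 has made 16% of its change in bond order at the transition state. The new link stands at a C4-O1 bond order of 0.21. Along the chain, the same structure shows a C2-O1 bond order of 1.63, an N9-C2 bond order of 1.22 and a C4-N8 bond order of 2.21. This is an early transition state, and along the path the bonds change in one stage.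

Now we turn to the two atoms that meet. O1 has -0.47 e on O1 at the reactant end of the path and -0.46 e on O1 at the transition state. C4 has 0.10 e on C4 at the reactant end of the path and 0.18 e on C4 at the transition state.

How high is the climb to this point? Unless something else is named, an energy here is an enthalpy at ωB97X-D/def2-TZVP on geometries from B3LYP-D3(BJ)/def2-SVP in the gas phase, and a barrier is counted from the reactant at its lowest located minimum. For this step we get a barrier of 6.2 kcal/mol in enthalpy above the reactant at its lowest located minimum at ωB97X-D/def2-TZVP//B3LYP-D3(BJ)/def2-SVP in the gas phase.

What does a surrounding continuum do to that climb? Going from the gas phase to a conductor-like polarizable continuum model of acetonitrile at B3LYP-D3(BJ)/def2-SVP, in electronic energy, raises the barrier, counted from the reactant at its lowest located minimum, by 1.4 kcal/mol.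

And where does the step end? The path closes with a -37.4 kcal/mol reaction energy in enthalpy between the separate, relaxed molecules of the two sides at ωB97X-D/def2-TZVP//B3LYP-D3(BJ)/def2-SVP in the gas phase.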